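The step `C[C@@H:7]1[C:5](=O)[CH:4]=[C:6]1C1CCCC1>>C/[CH:7]=[C:6](\C1CCCC1)[CH:4]=[C:5]=O` asks for one bond to break, C5-C7, and the drawing marks no bond as forming. Around the breaking bond the drawn structures change as well: C4-C6 drops to a single bond, C6-C7 rises to a double bond, and C5-C4 rises to a double bond.

The step drawn here, read from left to right, is an electrocyclic ring opening of a cyclobutenone to a vinylketene.

Which groups sit on these atoms? The starting ring has four members. C5 carries the carbonyl oxygen, C7 carries a methyl group and a hydrogen, C6 carries the cyclopentyl ring, and C4 carries a hydrogen. One end of the breaking bond is the carbonyl carbon, and the other is the carbon with the methyl group.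

What length does C5-C7 reach on the way to the saddle point? The optimised structures place C5-C7 at 1.57 Å at the reactant end of the path, then C5-C7 at 2.09 Å at the transition state.

How far has the bonding moved by then? The charges are IAO charges and the bond orders are of Wiberg's kind, in the IAO basis, at B3LYP-D3(BJ)/def2-SVP. C5-C7 has made 55% of its change in bond order at the transition state. The breaking bond stands as C5-C7 with a bond order of 0.44. Around it stand C5-C4 with a bond order of 1.36, C6-C7 with a bond order of 1.31 and C4-C6 with a bond order of 1.37.

Does charge collect on either end of the breaking bond? At the carbonyl end the calculation has C5 with a charge of 0.37 e at the reactant end of the path, then C5 with a charge of 0.38 e at the transition state. At the methyl-bearing end it has C7 with a charge of -0.15 e at the reactant end of the path, then C7 with a charge of -0.21 e at the transition state.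

Where between reactant and product does this structure lie? The saddle point is central. And do the bonds shift in separate stages along the path? Along the path the bonds change in one stage.

How high is the climb to this structure? Barriers are counted from the minimum at the reactant end of the path; unless something else is named they are given in free energy (low modes after Grimme, 1 M), in the gas phase, at B3LYP-D3(BJ)/def2-TZVP//B3LYP-D3(BJ)/def2-SVP. The calculation arrives at a barrier in free energy (low modes after Grimme, 1 M) above the minimum at the reactant end of the path at B3LYP-D3(BJ)/def2-TZVP//B3LYP-D3(BJ)/def2-SVP in the gas phase that comes to 21.8 kcal/mol.

How much hangs on the functional? Another functional on the same structures gives a barrier in free energy (low modes after Grimme, 1 M) above the minimum at the reactant end of the path at ωB97X-D/6-311+G(d,p)//B3LYP-D3(BJ)/def2-SVP in the gas phase that comes to 27.3 kcal/mol.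

What does a surrounding medium do to the climb? Going from the gas phase to the SMD (solvation model based on density) continuum model of acetonitrile at B3LYP-D3(BJ)/def2-SVP, in electronic energy, raises the barrier, counted from the reactant at its lowest located minimum, by 2.0 kcal/mol.

Where does the step end? The path ends at `C/C=C(/C=C=O)C1CCCC1`, with a reaction energy of -3.4 kcal/mol in free energy (low modes after Grimme, 1 M) between the minima at the two ends of the path at B3LYP-D3(BJ)/def2-TZVP//B3LYP-D3(BJ)/def2-SVP in the gas phase.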